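`CC(C)(C)O[C@H:4]([O:6][CH:2]=[CH2:9])[CH:7]=[CH2:5]>>CC(C)(C)O/[CH:4]=[CH:7]\[CH2:5][CH2:9][CH:2]=[O:6]`

`c1cc([C@@H:4]([O:6][CH:2]=[CH2:9])[CH:7]=[CH2:5])ccn1>>c1cc(/[CH:4]=[CH:7]\[CH2:5][CH2:9][CH:2]=[O:6])ccn1`

The pair shown is made of two reactions of a single class: from left to right as drawn, a Claisen-type [3,3]-sigmatropic rearrangement of an allyl vinyl or allyl aryl ether, sulfide or amine each time.

One group is swapped between the two structures: C4 carries a tert-butoxy group, joined through its oxygen, in the tert-butoxy member, and a 4-pyridyl group, joined through the ring carbon opposite the nitrogen, in the 4-pyridyl member. Atom labels are the same in both, so one account covers the pair. Left-hand side: an open-chain ether in which O6 links C4 to C2, C2 is double-bonded to C9, and C4 also holds C7, which is double-bonded to C5. Right-hand side: an open-chain aldehyde, with O6 on C2 at one end of the chain, then C9, C5, C7 and C4 in a row. C9-C5 is the new bond, and O6-C4 is lost. C2-O6 rises to a double bond, and C4-C7 rises to a double bond. C9-C2 drops to a single bond, and C7-C5 drops to a single bond. On the left, the varied group stands on C4, one end of the breaking O6-C4 bond. On the right, it stands on C4 as well, now a carbon of the C4-C7 double bond.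

Two reaction energies within 1.0 kcal/mol of each other are too close to call; otherwise the more negative one is named as the lower; what is compared throughout is the electronic reaction energy in the gas phase; structures are not part of the comparison: reactants and products are those optimised at B3LYP-D3(BJ)/def2-SVP for both levels; right-hand side less left-hand side, taken between the reactant and the product, each at its lowest located minimum: that is either member's reaction energy.

At B3LYP/def2-SVP the tert-butoxy member shows a reaction energy of -18.1 kcal/mol, the 4-pyridyl member one of -20.4 kcal/mol: the 4-pyridyl member is lower in reaction energy by 2.3 kcal/mol.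

The tert-butoxy member has a reaction energy of -18.5 kcal/mol at B3LYP-D3(BJ)/def2-SVP, the 4-pyridyl member one of -18.9 kcal/mol: too close to call, the difference being 0.4 kcal/mol.

The difference, the 4-pyridyl member's reaction energy less the tert-butoxy member's, is itself a reaction energy: that of a formal exchange, the 4-pyridyl member's reaction run forwards and the tert-butoxy member's run backwards.

The step from B3LYP/def2-SVP to B3LYP-D3(BJ)/def2-SVP changes the reaction energy of the tert-butoxy member by -0.4 kcal/mol and that of the 4-pyridyl member by +1.5 kcal/mol; that takes the difference from -2.3 kcal/mol to -0.4 kcal/mol: a change of 1.9 kcal/mol.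

The count for this class covers 1,479 pairs built from 1,517 reactions: one reaction energy shifts by 1.5 kcal/mol and a pair's difference by 0.7 kcal/mol (median sizes); in eight pairs out of ten the difference changes by 1.5 kcal/mol at most; a lower member can be named at B3LYP/def2-SVP in 1,088 pairs: at B3LYP-D3(BJ)/def2-SVP the same member is lower in 931, the other in 5, and the call is too close in 152; that count includes this pair.

In the case of one more pair from this class, carry the difference at B3LYP/def2-SVP over unchanged; eight times out of ten the difference at B3LYP-D3(BJ)/def2-SVP lies within 1.5 kcal/mol of that; the ranking is kept in 931 of 1,088 ranked pairs; for a single reaction energy the median shift is 1.5 kcal/mol, two times the difference's 0.7 kcal/mol or more; the accuracy of either level is not what these counts test.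

The rule, applied to this pair, misses by 1.9 kcal/mol, outside the 1.5 kcal/mol allowed; the 4-pyridyl member lies lower at B3LYP/def2-SVP, while at B3LYP-D3(BJ)/def2-SVP no lower member can be named.

How often such an estimate holds was counted on some computed cases of the class; for further cases it may hold less often.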